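`Clc1ccc([N:2]=[N+:6]=[N-:3])cc1.CCO[C:7](C)=[CH2:1]`

Let us put the ring on the board: five atoms, with N2, N6 and N3 from the azide chain and C7 and C1 from the alkene. These are the reacting atoms. The reaction as drawn is `Clc1ccc([N:2]=[N+:6]=[N-:3])cc1.CCO[C:7](C)=[CH2:1]>>CCO[C@:7]1(C)[N:3]=[N:6][N:2](c2ccc(Cl)cc2)[CH2:1]1`. The step drawn here, read from left to right, is a 1,3-dipolar cycloaddition of an azide to an alkene.

We read the left side slowly. The azide chain carries a benzene ring on N2, and that ring has a chlorine opposite the azide. N6, in the middle of the chain, bears the formal positive charge, and N3, at its tip, bears the formal negative charge. The partner has a carbon-carbon double bond, C1-C7. C1 is the methylene end, and C7 carries a methyl group and an ethoxy group.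

Now the right side. Both formal charges are gone, and N2, N6, N3, C7 and C1 are closed into a neutral ring. N2 still holds the chlorophenyl group, C7 still holds the methyl and ethoxy groups, and N3 and N6 share a double bond.

Two bonds form, N2-C1 and N3-C7. So N2 is joined to the methylene carbon, and N3 to the carbon that bears the oxygen. C1-C7 drops to a single bond, and N2-N6 drops to a single bond as well.

We can now walk the path from the left side of the drawing toward the right, with our eyes on the two new bonds and on the energy. For this walk, the level is B3LYP-D3(BJ)/def2-SVP in the gas phase, the energies are given in electronic energy and a barrier is counted from the complex of the two partners, unless something else is named. Likewise, the bond orders are of Wiberg's kind, in the IAO basis.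

How far apart stand N2 and C1, and N3 and C7, on the way up? The point at 27% of the stretch of the path in which the bonds change has an electronic energy at B3LYP-D3(BJ)/def2-SVP in the gas phase of 21.9 kcal/mol above the complex of the two partners, with 2.28 Å for N2-C1 (bond order 0.19), 2.35 Å for N3-C7 (0.18).

Where does the transition state lie? The transition state is reached at 41% of the stretch of the path in which the bonds change.

How high is it? The calculation gives a barrier of 23.6 kcal/mol above the complex of the two partners, in electronic energy at B3LYP-D3(BJ)/def2-SVP in the gas phase. Right beside it stands a barrier of 27.7 kcal/mol above the complex of the two partners, in electronic energy at ωB97M-V/def2-TZVP//B3LYP-D3(BJ)/def2-SVP in the gas phase.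

How far have the two new bonds come at that saddle point? At the transition state the two forming bonds stand, on average, at 34% of their change in bond order; under 40% counts as early and over 60% as late, so it is early; the per cent of the stretch measures something else, the place on the way.

Beyond the transition state we look at N2-C1 and N3-C7 once more: the point at 74% of the stretch of the path in which the bonds change has an electronic energy at B3LYP-D3(BJ)/def2-SVP in the gas phase of 10.7 kcal/mol above the complex of the two partners, with 1.81 Å for N2-C1 (bond order 0.74), 1.83 Å for N3-C7 (0.70). The path goes on beyond the point at 74% of that stretch: the energy there is still 32.0 kcal/mol above the minimum at the product end of the path. The whole step has a reaction energy of -21.3 kcal/mol between the minima at the two ends of the path, in electronic energy at B3LYP-D3(BJ)/def2-SVP in the gas phase.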